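Notes to self on `F[C:1]F.C[C:4](C)=[CH:5]Br>>C[C:4]1(C)[C:1](F)(F)[C@H:5]1Br`.

Look at the reacting atoms. C1 has just two neighbours, both fluorine. C4 carries two methyl groups, and C5 carries a bromine and a hydrogen; those two carbons share the double bond of `C[C:4](C)=[CH:5]Br`. C1-C4 and C1-C5 are the new bonds, and C4-C5 drops to a single bond. A three-membered ring closes, built from C1, C4 and C5. In the product as drawn, the two fluorines stay on C1, the two methyl groups stay on C4, and the bromine and hydrogen stay on C5.

As drawn, from left to right, this step is an addition of a singlet carbene to an alkene (cyclopropanation).

The saddle point and the minima on both sides were optimised at B3LYP-D3(BJ)/def2-SVP, and every other level here is a single point on those geometries. Open questions for these notes: how high is the barrier at the geometry's own level, what do the other levels give on the same structures, and how far is each from the starting number?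

For everything below, the setting, unless another is named: electronic energy, B3LYP-D3(BJ)/def2-SVP, the gas phase; a barrier is measured from the separated molecules.

The calculation starts with a barrier above the separated molecules, in electronic energy at B3LYP-D3(BJ)/def2-SVP in the gas phase that comes to 2.3 kcal/mol. Swapping the basis set brings a barrier above the separated molecules, in electronic energy at B3LYP-D3(BJ)/6-31G(d)//B3LYP-D3(BJ)/def2-SVP in the gas phase that comes to 2.0 kcal/mol. A third basis set brings a barrier above the separated molecules, in electronic energy at B3LYP-D3(BJ)/def2-TZVP//B3LYP-D3(BJ)/def2-SVP in the gas phase that comes to 6.1 kcal/mol. Moving to the other functional, the same saddle point has a barrier above the separated molecules, in electronic energy at ωB97X-D/def2-SVP//B3LYP-D3(BJ)/def2-SVP in the gas phase that comes to 7.1 kcal/mol. The last level on my list has a barrier above the separated molecules, in electronic energy at ωB97X-D/def2-TZVP//B3LYP-D3(BJ)/def2-SVP in the gas phase that comes to 10.3 kcal/mol.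

Now the two sides of the step, in the same order of levels. The opening entry is a reaction energy of -51.8 kcal/mol between the separate, relaxed molecules of the two sides, in electronic energy at B3LYP-D3(BJ)/def2-SVP in the gas phase. Next comes a reaction energy of -49.0 kcal/mol between the separate, relaxed molecules of the two sides, in electronic energy at B3LYP-D3(BJ)/6-31G(d)//B3LYP-D3(BJ)/def2-SVP in the gas phase. After that stands a reaction energy of -42.8 kcal/mol between the separate, relaxed molecules of the two sides, in electronic energy at B3LYP-D3(BJ)/def2-TZVP//B3LYP-D3(BJ)/def2-SVP in the gas phase. The other functional brings a reaction energy of -55.9 kcal/mol between the separate, relaxed molecules of the two sides, in electronic energy at ωB97X-D/def2-SVP//B3LYP-D3(BJ)/def2-SVP in the gas phase. The closing entry is a reaction energy of -47.2 kcal/mol between the separate, relaxed molecules of the two sides, in electronic energy at ωB97X-D/def2-TZVP//B3LYP-D3(BJ)/def2-SVP in the gas phase.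

Back to the barrier, and to the last open question: how far is each level from the geometry's own? Taking the basis sets in the same order, in electronic energy in the gas phase, the change from B3LYP-D3(BJ)/def2-SVP to B3LYP-D3(BJ)/6-31G(d)//B3LYP-D3(BJ)/def2-SVP moves the barrier, counted from the separated molecules, by 0.3 kcal/mol, which counts as about the same. Which way does the next basis set take the number? Here, in electronic energy in the gas phase, the change from B3LYP-D3(BJ)/def2-SVP to B3LYP-D3(BJ)/def2-TZVP//B3LYP-D3(BJ)/def2-SVP raises the barrier, counted from the separated molecules, by 3.8 kcal/mol. And with the other functional? For its opening level, in electronic energy in the gas phase, the change from B3LYP-D3(BJ)/def2-SVP to ωB97X-D/def2-SVP//B3LYP-D3(BJ)/def2-SVP raises the barrier, counted from the separated molecules, by 4.8 kcal/mol. The final pair of levels remains, and there in electronic energy in the gas phase, the change from B3LYP-D3(BJ)/def2-SVP to ωB97X-D/def2-TZVP//B3LYP-D3(BJ)/def2-SVP raises the barrier, counted from the separated molecules, by 8.0 kcal/mol.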